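A: Read the two sides of `C[C:6]1=[C:3](c2ccco2)[CH2:8][C:2](=O)[O:9][CH2:5]1>>C[C:6]([C:3](c1ccco1)=[CH2:8])=[CH2:5].O=[C:2]=[O:9]` as drawn. The left side is a six-membered lactone whose ring runs C6, C3, C8, C2, O9, C5. C6 carries a methyl group and C3 carries a furan ring, joined through the furan carbon next to its oxygen. These two substituted carbons share the ring double bond.

B: And the other four ring atoms?

A: C8 and C5 are methylene groups. C8 stands between C3 and the carbonyl carbon C2, and C5 stands between C6 and the ring oxygen O9. The ester group, C2 with O9, has a methylene group on each side.

B: What leaves?

A: The ester group leaves as `O=[C:2]=[O:9]`: C2 keeps its carbonyl oxygen and takes O9 with it. The remainder is the diene `C=C(C)C(=C)c1ccco1`.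

B: Which bonds have to go for that?

A: C8-C2 breaks and C5-O9 breaks. Those two ring bonds hold the ester group to the carbon chain.

B: What happens in the four carbons that stay?

A: C8-C3 rises to a double bond and C6-C5 rises to a double bond, while C3-C6 drops to a single bond. C5 and C8, the two methylene carbons, become the ends of the diene. The methyl group and the furan ring stay on C6 and C3, its inner carbons.

B: And in the departing fragment?

A: O9-C2 gains double-bond character. Every one of the six ring bonds of the lactone changes.

B: How high is the saddle point for all of that?

A: Each number in a solvent rests on single points at the gas-phase geometries, in electronic energy at B3LYP-D3(BJ)/def2-SVP, and is set against the gas phase; the barrier is counted from the minimum at the reactant end of the path; up to 0.5 kcal/mol counts as about the same.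

A: The calculation finds a barrier of 38.0 kcal/mol in the gas phase.

A: In acetonitrile the conductor-like model lowers the barrier by 4.8 kcal/mol and SMD lowers it by 3.3 kcal/mol.

A: In toluene the conductor-like model lowers the barrier by 2.5 kcal/mol and SMD lowers it by 1.3 kcal/mol.

A: In the conductor-like model the barrier comes out 2.3 kcal/mol lower in acetonitrile than in toluene.

B: The charges are IAO charges.

B: The labelled atoms are the ring atoms C2, C3, C5, C6, C8 and O9 as drawn: C8-C2 and C5-O9 break, C8-C3 and C6-C5 rise to double bonds, O9-C2 gains double-bond character, and C3-C6 drops to a single bond.

A: At the transition state the labelled atoms bear 0.25 e more charge, signs aside, than at the reactant end of the path.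

A: Of every 100 of the 2,962 steps computed alike whose labelled atoms bear over 0.10 e more charge, signs aside, at the transition state, acetonitrile in the conductor-like model lowers the barrier in 71, leaves it about the same in 20 and raises it in 9: this step is one of the 71 with the lower barrier; in SMD acetonitrile lowers this step's barrier.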